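The reactant `C=C(O)N=C(C)C` carries a hydroxyl group and a terminal methylene group on one carbon and two methyl groups on another, and a single nitrogen links these two carbons. The step is drawn, with its reacting atoms labelled, as `C=[C:4]([N:1]=[C:3](C)C)[OH:8]>>C=[C:4]=[N:1][C:3](C)(C)[OH:8]`. What is called its class here: steps of two public data sets, computed anew, whose bonds form, break and change in order between the same elements and in the same pattern as this one's.

In the reactant, C4 bears the hydroxyl oxygen O8, the methylene carbon through a double bond, and N1 through a single bond; this end of the molecule is an enol. C3 bears two methyl groups and is joined to N1 through a double bond; this end is an imine. N1 has C3 and C4 as its two neighbours and carries no hydrogen. The molecule is an open chain, uncharged as drawn, and holds no ring.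

Four bonds change, and all four lie among C3, N1, C4 and O8. The bond C3-O8 forms. The bond C4-O8 breaks. C3-N1 drops to a single bond. C4-N1 rises to a double bond. The hydroxyl group thus passes from C4 to C3 across N1, and its hydrogen stays on O8 throughout the drawing. The reactant and the product are isomers, and the methyl groups and the methylene carbon keep their attachments as drawn. At the saddle point, C3, N1, C4 and O8 form a ring of four atoms. The product `C=[C:4]=[N:1][C:3](C)(C)[OH:8]` is a ketenimine: C3 now bears the hydroxyl group beside its two methyl groups, and C4 now has two neighbours, each held through a double bond.

Geometries from B3LYP-D3(BJ)/def2-SVP; on them electronic energies in the gas phase, barriers from the minimum at the reactant end of the path. 59.8 kcal/mol at B3LYP/def2-SVP, 59.3 kcal/mol at B3LYP-D3(BJ)/def2-SVP: this step's barrier moves by -0.5 kcal/mol between the two. The 72 steps of its class computed alike show -0.7 kcal/mol in the median for that change, eight of ten between -1.3 kcal/mol and -0.2 kcal/mol: this step lies inside that span. What to allow for on a next step of this class computed alike: 0.6 kcal/mol around the barrier at B3LYP/def2-SVP with the class's median added, as in eight of ten or more of these steps. On this step itself 59.8 kcal/mol with the median added gives 59.1 kcal/mol, 0.2 kcal/mol from the 59.3 kcal/mol at B3LYP-D3(BJ)/def2-SVP: within that allowance; without the median added the miss is 0.5 kcal/mol; this step is itself among the 72 steps counted.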